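`C/[CH:6]=[CH:3]/[CH-:9][N+:8](c1ccc(C#N)cc1)=[CH2:2]>>C[C@H:6]1[CH2:2][N:8](c2ccc(C#N)cc2)[CH:9]=[CH:3]1`

`C/[CH:6]=[CH:3]/[CH-:9][N+:8](C1CCCC1)=[CH2:2]>>C[C@H:6]1[CH2:2][N:8](C2CCCC2)[CH:9]=[CH:3]1`

The pair shown is made of two reactions of a single class: each time, from left to right as drawn, a 1,5-electrocyclisation of a C-vinyl azomethine ylide.

The two structures differ at one position: N8 bears a 4-cyanophenyl group in the 4-cyanophenyl member and a cyclopentyl group in the cyclopentyl member. On the left-hand side of each reaction stands one open-chain azomethine ylide. Its N8 carries the formal positive charge and is double-bonded to the methylene carbon C2; its C9 carries the formal negative charge and is joined to C3, and C3 is double-bonded to C6, which bears the methyl group. On the right-hand side stands a neutral molecule with a five-membered ring that holds one nitrogen. In both reactions the right-hand side has one bond that the left-hand side lacks: C2-C6 forms and closes the ring. No bond between two atoms is gone. N8-C2 and C3-C6 each drop to a single bond, and C9-C3 rises to a double bond. The changed group sits on N8 on both sides, directly on an atom whose bonds change, and it stands next to C2 and C9. In the 4-cyanophenyl member the cyano group stands on the ring carbon opposite the one bonded to N8.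

One definition serves both members: right-hand side less left-hand side, taken between the reactant and the product, each at its lowest located minimum; reactants and products keep the structures optimised at B3LYP-D3(BJ)/def2-SVP, at whichever level their energy is computed; the four reaction energies are electronic energies, computed for the gas phase; reaction energies are ranked with their signs, the more negative being the lower, and not ranked at 1.0 kcal/mol or less apart. The 4-cyanophenyl member's reaction energy at M06-2X/def2-TZVP amounts to -48.9 kcal/mol, the cyclopentyl member's to -39.7 kcal/mol; the difference comes to 9.2 kcal/mol, and the lower value belongs to the 4-cyanophenyl member. Taken at ωB97M-V/def2-TZVP, the reaction energy is -51.9 kcal/mol in the 4-cyanophenyl member's case and -44.0 kcal/mol in the cyclopentyl member's, so that the 4-cyanophenyl member lies 7.9 kcal/mol lower. The difference, the cyclopentyl member's reaction energy less the 4-cyanophenyl member's, is what a formal exchange would cost or give: the cyclopentyl member's reaction forwards together with the 4-cyanophenyl member's backwards. Between M06-2X/def2-TZVP and ωB97M-V/def2-TZVP the shifts in reaction energy are -3.0 kcal/mol for the 4-cyanophenyl member, -4.3 kcal/mol for the cyclopentyl member; the difference between the two changes by 1.3 kcal/mol, from +9.2 kcal/mol to +7.9 kcal/mol. For this class the count runs over 154 pairs, which draw on 112 reactions: this change of level shifts a reaction energy by 3.7 kcal/mol and the difference within a pair by 0.3 kcal/mol, median sizes; in eight pairs out of ten the difference changes by at most 0.7 kcal/mol; of 125 pairs with a lower member at M06-2X/def2-TZVP, that member is still the lower at ωB97M-V/def2-TZVP in 117, the other one in none, and the call is too close in 8; this pair is one of the pairs counted for the class. For a pair of the class that was not counted, the difference at M06-2X/def2-TZVP serves as the estimate at ωB97M-V/def2-TZVP, to within 0.7 kcal/mol eight times out of ten; in 117 of the 125 ranked pairs the lower member stays the same; single reaction energies are shifted at least twice as much, 3.7 kcal/mol against 0.3 kcal/mol in the median; the accuracy of either level is not what these counts test. For this pair the rule is off by 1.3 kcal/mol, a miss outside the 0.7 kcal/mol that covers eight pairs in ten; the ranking is the same both times: the 4-cyanophenyl member lies lower at M06-2X/def2-TZVP and at ωB97M-V/def2-TZVP.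

How often such an estimate holds was counted on some computed cases of the class; for further cases it may hold less often.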